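In `C[C:1](=[CH2:4])[CH-:5][N+:6]#[C:3]c1ccccc1F>>C[C:1]1=[CH:5][N:6]=[C:3](c2ccccc2F)[CH2:4]1` the one bond that has to be made is C3-C4, and none has to be broken outright. As drawn, from left to right, this step is a 1,5-electrocyclisation of a C-vinyl nitrile ylide. The reactant `[CH2:4]=[C:1](C)[CH-:5][N+:6]#[C:3]c1ccccc1F` is an open chain running through C4, C1, C5, N6 and C3, with formal charges of opposite sign on the neighbours C5 and N6. C4 is a terminal methylene, drawn double-bonded to C1, and C1 carries a methyl group. C5 bears one hydrogen and the formal negative charge. N6 bears the formal positive charge and is drawn triple-bonded to C3, whose other neighbour is an ortho-fluorophenyl group. C3 and C4 are the two ends of the chain. In the same step C1-C4 drops to a single bond and C5-C1 rises to a double bond, while C3-N6, triple in the reactant, is drawn double in the product. The product `C[C:1]1=[CH:5][N:6]=[C:3](c2ccccc2F)[CH2:4]1` is a neutral five-membered ring, closed by the new C3-C4 bond, with C4 now a ring methylene. Barriers from the reactant at its lowest located minimum, in electronic energy, in the gas phase, on geometries optimised at B3LYP-D3(BJ)/def2-SVP. At B3LYP-D3(BJ)/def2-SVP this step's barrier is 14.2 kcal/mol, at ωB97M-V/def2-TZVP 11.8 kcal/mol: a move by -2.4 kcal/mol. Among the 73 steps of its class computed alike the median move is -2.7 kcal/mol; between -3.4 kcal/mol and -2.1 kcal/mol lie eight of ten: this step lies inside that span. What carries over to a next step computed alike is the barrier at B3LYP-D3(BJ)/def2-SVP plus the class's median, with an allowance of 0.7 kcal/mol, as an estimate of the barrier at ωB97M-V/def2-TZVP: eight of ten or more of the counted steps lay inside. This step's own barriers, 14.2 kcal/mol at B3LYP-D3(BJ)/def2-SVP and 11.8 kcal/mol at ωB97M-V/def2-TZVP, differ by 2.4 kcal/mol; the class's median added gives a sum of 11.5 kcal/mol, 0.3 kcal/mol away: within the allowance. This step does not belong to the 73 steps counted.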